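Start with what the forecaster could see, and what it could not. It had the two drawn molecules, the list of bonds that change, and the method; it had no number from the calculation. You are in the same position for the next minute, so look at the drawing with me: `FC(F)(F)[C:6]([CH:1]=[CH2:4])=[O:9].C1C[CH:5]=[CH:7]O1>>FC(F)(F)[C:6]1=[CH:1][CH2:4][C@H:7]2OCC[C@H:5]2[O:9]1`.

Who is who? To fix the names, partner A is `[CH2:4]=[CH:1][C:6](=[O:9])C(F)(F)F`, which bears C1, C4, C6 and O9, and partner B is `[CH:5]1=[CH:7]OCC1`, which bears C5 and C7. In partner A a four-atom chain runs from C4 through C1 and C6 to O9, and the trifluoromethyl group sits on C6. In partner B the double bond C7-C5 lies inside a five-membered ring, and C7 is joined to the ring oxygen. Two new bonds close the product's six-membered ring: C4-C7 forms and O9-C5 forms. C1-C6 rises to a double bond, while C4-C1, C6-O9 and C7-C5 each drop to a single bond.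

What did the forecaster make of this? The forecaster reasoned that the trifluoromethyl group would pull electron density out of the four-atom chain and bring down its empty orbital. It reasoned that the ring oxygen would push density into the double bond of the other molecule and lift its filled orbital. The two molecules should then suit each other, so the forecaster expected an easy climb. On the two new bonds, the forecaster thought that C4-C7 would carry the charge transfer and should be short at the saddle point. The forecaster pictured O9 as the weakly nucleophilic end of the chain, so it expected O9-C5 to stay long. It reasoned that both molecules would still look much like the reactants, so the saddle point was expected to be early.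

Now the computed geometry. At the exo saddle point the reacting atoms form a ring of six, and the optimised structure has a C4-C7 distance of 2.10 Å at the transition state. For this carbon-carbon contact, the forecast of 2.05 Å for C4-C7 was 0.05 Å too short, which counts as a hit. And the oxygen end? There the same structure shows an O9-C5 distance of 2.12 Å. The forecast of 2.65 Å for O9-C5 was 0.53 Å too long.

How far have the bonds come? A word on definitions before you read on: charges are IAO charges and bond orders are Wiberg bond orders in the IAO basis, at B3LYP-D3(BJ)/def2-SVP. In bond-order terms, C4-C7 stands at 43% of its change in bond order at the transition state, and O9-C5 stands at 33% of its change in bond order. Averaged, the two forming bonds have made 38% of their change in bond order on average. As to where the saddle point lies along the path, the blind forecast that the transition state would be early holds: the saddle point is early.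

That leaves the height of the climb. The convention comes once: energies are given in electronic energy at ωB97M-V/def2-TZVP//B3LYP-D3(BJ)/def2-SVP in the gas phase, unless something else is named, and a barrier is counted from the separated molecules. The calculation yields a barrier in electronic energy above the separated molecules at ωB97M-V/def2-TZVP//B3LYP-D3(BJ)/def2-SVP in the gas phase that comes to 20.6 kcal/mol. Set against that number, the blind forecast of 12.0 kcal/mol for the barrier in electronic energy above the separated molecules at ωB97M-V/def2-TZVP//B3LYP-D3(BJ)/def2-SVP in the gas phase was 8.6 kcal/mol too low.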